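Which bonds have to be made and broken to get from the left side to the right side of `CCC(=O)[N-:7][N+:6](C)=[CH2:2].CS[C:8]#[CH:9]>>CCC(=O)[N:7]1[N:6](C)[CH2:2][C:8](SC)=[CH:9]1`?

As drawn, from left to right, this step is a 1,3-dipolar cycloaddition of an azomethine imine to an alkyne.

Two bonds form, C2-C8 and N7-C9, and each of them joins an atom of one molecule to an atom of the other. The drawing has no bond that breaks outright. C2-N6 drops to a single bond, and C8-C9 drops to a double bond.

What is the first molecule on the left? It is neutral overall and carries two formal charges on neighbouring nitrogens: the negative one on N7, the positive one on N6. C2 is a methylene end, double-bonded to N6. N7 carries a propanoyl group, and N6 carries a methyl group.

What is its partner? It is a terminal alkyne. C8 carries a methylthio group, attached through sulfur, and C9 carries a hydrogen.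

What stands on the right? One molecule stands there, a five-membered ring of two adjacent nitrogens and three carbons. Its one ring double bond lies between the two carbons that came from the alkyne, and the methylthio group stands on the ring carbon next to the ring methylene. Both formal charges are gone.

A single level serves throughout, B3LYP-D3(BJ)/def2-SVP in the gas phase, for geometries and harmonic frequencies too; each reaction energy is the difference between the separate, relaxed molecules of the two sides: what the product side has, less what the reactant side has; in this class two molecules become one. The electronic reaction energy of this step, -66.4 kcal/mol, becomes -61.9 kcal/mol with zero-point energy: the correction amounts to +4.5 kcal/mol. Every vibration keeps some energy even at absolute zero, its zero-point energy; two molecules end as one, so free motion has turned into further vibrations, and the product side holds more zero-point energy. Taking every class together, over 22,029 computed steps in which two molecules become one, none larger than 28 non-hydrogen atoms, the corrections centre on a median of +4.5 kcal/mol, with four in five between +3.4 kcal/mol and +5.6 kcal/mol; without a class to go by, the estimate is the electronic reaction energy plus 4.5 kcal/mol, give or take 1.1 kcal/mol. That margin comes from the classes counted, most of them cycloadditions, and holds less often outside them. Counting this class alone, 137 steps give a median correction of +4.4 kcal/mol, four in five between +4.0 kcal/mol and +4.7 kcal/mol; this step's own correction lies inside that range. The finer rule puts the reaction energy with zero-point energy of a further step of the class at its electronic reaction energy plus 4.4 kcal/mol, margin 0.4 kcal/mol, that range's farthest reach from its median; what the margin covers is the correction's spread, not the error of a reaction energy. On this step the rule by the count of molecules gives -61.9 kcal/mol, which is the computed value to the tenth. Worked with the class's median, -66.4 kcal/mol plus 4.4 kcal/mol comes to -62.0 kcal/mol, 0.1 kcal/mol from the computed -61.9 kcal/mol, inside the class's margin of 0.4 kcal/mol; of the two the rule by the count of molecules lands nearer.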